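Student: What happens to the atoms of these two molecules, and how high is the barrier?

Tutor: Start with what is drawn, and with the groups on and next to the reacting atoms: `[CH:6]#[N+:9][NH-:4].COC[C:1](C(=O)OC)=[O:7]>>COC[C@:1]1(C(=O)OC)[NH:4][N:9]=[CH:6][O:7]1`. The step drawn here, read from left to right, is a 1,3-dipolar cycloaddition of a nitrile imine to a carbonyl group.

Take the nitrile imine, `[CH:6]#[N+:9][NH-:4]`, a chain of three heavy atoms. C6 stands at one end, carries one hydrogen and is joined to N9 by a triple bond. N9 stands in the middle, carries the formal positive charge and has no hydrogen. N4 stands at the other end, carries one hydrogen and the formal negative charge, and is joined to N9 by a single bond.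

Its partner, `COC[C:1](C(=O)OC)=[O:7]`, holds the reacting carbon-oxygen double bond between C1 and O7. O7 carries nothing else. C1 has two further neighbours: a methoxymethyl group, attached through its methylene carbon, and a methyl ester group, attached through its carbonyl carbon. The ester's own carbon-oxygen double bond stands unchanged on both sides of the arrow.

Now the changes. Each end of the chain meets one atom of the carbonyl group, carbon to oxygen and nitrogen to carbon: C6-O7 forms, and N4-C1 forms. C6-N9 drops to a double bond, and O7-C1 drops to a single bond.

The product, `COC[C@:1]1(C(=O)OC)[NH:4][N:9]=[CH:6][O:7]1`, has a new five-membered ring, and the formal charges of the chain are gone. C1 now bears N4, O7 and both of its original groups, and it is drawn as a stereocentre of one configuration. C6 now bears O7 beside its hydrogen, and N4 keeps its hydrogen.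

Both barriers count from the separated molecules, at B3LYP-D3(BJ)/def2-SVP in the gas phase, with geometries and harmonic frequencies of that level; in this class two molecules meet at the saddle point. Zero-point energy is what a molecule's vibrations keep at absolute zero; a barrier takes in its change from starting point to saddle point. 2.1 kcal/mol in electronic energy, 3.8 kcal/mol with zero-point energy: a correction of +1.7 kcal/mol. 39 reactions counted for the class: a median correction of +1.4 kcal/mol, four in five between +0.8 kcal/mol and +1.9 kcal/mol. Adding 1.4 kcal/mol to the electronic barrier of each of these reactions gave the one with zero-point energy to within 0.6 kcal/mol in at least four cases in five: the margin to keep. 2.1 kcal/mol plus 1.4 kcal/mol makes 3.5 kcal/mol; computed: 3.8 kcal/mol; the gap, 0.3 kcal/mol, lies inside the margin.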